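How high is the barrier for this step, and how long is the new bond at its transition state: `c1cc(Oc2ccc(c([c:2]2)N(C(c2ccc(OC)cc2)=O)C[CH:7]=[CH2:6])C)ccc1O>>O(c1ccc(C)c2[c:2]1[C@H:7]([CH2:6])CN2C(=O)c1ccc(cc1)OC)c1ccc(O)cc1`?

Look first at what surrounds the reacting atoms. C2 is a ring carbon carrying the radical, with no hydrogen drawn on it. One ring neighbour of C2 bears the aryloxy group, and the other bears the amide nitrogen. The next ring position beyond that nitrogen-bearing carbon has a methyl group. The nitrogen also carries a methoxybenzoyl group and the allyl group, in which C7 is the internal alkene carbon and C6 the terminal one.

Read left to right, the step is a five-membered ring closure by an aryl radical on an allyl group.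

The bond C7-C2 forms, and C6-C7 becomes single. In the product, C6 is a methylene radical.

The forecaster reasoned that an aryl radical would be very reactive. It argued that the unpaired electron sits in an in-plane orbital with high s character. The forecaster expected small intrinsic barriers and an early transition state for such an addition. It thought the tether through nitrogen would hold C7 close to the radical orbital. The forecaster assumed that freezing the rotors of the tether would add some free energy. A forming bond at an early transition state should be long.

Now look at the saddle point, which has C7-C2 measuring 2.31 Å in the transition structure. The guess of 2.32 Å for C7-C2 proved 0.01 Å too long. For the alkene bond, the reactant shows C6-C7 at 1.32 Å at the path's reactant end, and the saddle point shows a C6-C7 separation of 1.34 Å at the transition state. The product has C6-C7 at 1.48 Å at the path's end and C7-C2 measuring 1.52 Å at the product end.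

That brings us to the energies. Barriers start from the reactant-side minimum, as gas-phase free energy (low modes treated after Grimme, 298 K, 1 atm). OrbMol v2 (a neural network potential) produced both energies and geometries.

For this ring closure, the calculation shows a 2.9 kcal/mol barrier. As for the height, the blind guess of 7.0 kcal/mol for the barrier was 4.1 kcal/mol too high. The step as a whole comes with a -33.6 kcal/mol reaction energy between the minima at either end. The path was traced from one initial conformer. The potential stands in for ωB97M-V in def2-TZVPD.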